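The step `[CH2:6]=[N+:4]=[N-:1].C[C:5]#[C:2]c1ccco1>>C[C:5]1=[C:2](c2ccco2)[N:1]=[N:4][CH2:6]1` asks for two new bonds, C6-C5 and N1-C2, and the drawing marks none as broken outright. C6 is the methylene end of the diazo group and N1 its terminal nitrogen; C5 is the alkyne carbon that carries the methyl group, and C2 is the alkyne carbon that carries the furan ring. C6-N4 drops to a single bond, and C5-C2, triple on the left, is double on the right. The product holds a five-membered ring of C5, C2, N1, N4 and C6, with the furan ring attached at C2. As drawn, from left to right, this step is a 1,3-dipolar cycloaddition of a diazo compound to an alkyne.

At the saddle point the reacting atoms form a ring of five atoms. This structure and the minima on both sides were optimised at B3LYP-D3(BJ)/def2-SVP in the gas phase, and every other level here is a single point on those geometries. How high is the barrier at that saddle point? How far does the number differ from level to level, and what part of it belongs to the dispersion term? What becomes of the reaction energy?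

Energies are given in electronic energy at B3LYP-D3(BJ)/def2-SVP in the gas phase and a barrier is counted from the separated molecules, unless something else is named. Take the dispersion term of the geometry's own level first: at B3LYP-D3(BJ)/def2-SVP, in electronic energy, the D3(BJ) dispersion term lowers the barrier, counted from the separated molecules, by 5.8 kcal/mol. For the remaining level, set against B3LYP-D3(BJ)/def2-SVP, ωB97M-V/def2-TZVP//B3LYP-D3(BJ)/def2-SVP raises the barrier, counted from the separated molecules, by 3.2 kcal/mol; both barriers are in electronic energy in the gas phase. With both shifts stated, the barriers themselves remain to be named, in the same order of levels. With the saddle point and the minima on both sides kept as optimised at B3LYP-D3(BJ)/def2-SVP, the barrier in electronic energy above the separated molecules in the gas phase comes to 15.3 kcal/mol at B3LYP-D3(BJ)/def2-SVP, 21.1 kcal/mol at B3LYP/def2-SVP and 18.5 kcal/mol at ωB97M-V/def2-TZVP.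

The reaction energies take the same order. For the ring `CC1=C(c2ccco2)N=NC1`, the calculation gives a -55.2 kcal/mol reaction energy between the separate, relaxed molecules of the two sides, in electronic energy at B3LYP-D3(BJ)/def2-SVP in the gas phase. Next comes a -49.0 kcal/mol reaction energy between the separate, relaxed molecules of the two sides, in electronic energy at B3LYP/def2-SVP//B3LYP-D3(BJ)/def2-SVP in the gas phase. The remaining entry is a -57.4 kcal/mol reaction energy between the separate, relaxed molecules of the two sides, in electronic energy at ωB97M-V/def2-TZVP//B3LYP-D3(BJ)/def2-SVP in the gas phase.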